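`F[B-:7](F)([CH2:5][CH:1]=[CH2:9])[N+:4](Cc1ccccc1Cl)=[CH2:3]`

In this case every group at the reacting atoms can be read from the drawing. B7 carries two fluorines and an allyl chain, and it is bonded to N4. N4 carries an ortho-chlorobenzyl group and is joined by a double bond to the methylene carbon C3. The formal charges sit side by side, negative on B7 and positive on N4. Along the allyl chain the labels run C5, C1, C9: C5 is the methylene carbon bonded to boron, C1 is the middle carbon, and C9 is the methylene end of the double bond. The reaction as drawn is `F[B-:7](F)([CH2:5][CH:1]=[CH2:9])[N+:4](Cc1ccccc1Cl)=[CH2:3]>>F[B:7](F)[N:4](Cc1ccccc1Cl)[CH2:3][CH2:9][CH:1]=[CH2:5]`.

As drawn, from left to right, this step is a transfer of the allyl group from boron to the imine carbon within the adduct of an allylborane with an imine, over a ring of six, giving an aminoborane.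

Read across the arrow, the drawing names the changes. C9-C3 is the new bond, and C5-B7 breaks. C1-C5 rises to a double bond, while C9-C1 drops to a single bond and N4-C3 drops to a single bond. B7-N4 is drawn single on both sides. On the right, boron keeps its two fluorines and the formal charges are gone. The chain now hangs from N4 through C3, and its double bond stands at the far end, between C1 and C5.

For the path itself, unless the sentence names something else, read every energy as electronic energy at B3LYP-D3(BJ)/def2-SVP in the gas phase and every barrier as measured from the minimum at the reactant end of the path. Bond orders are Wiberg bond orders in the IAO basis. The atoms to look at are C9 and C3 on one side, C5 and B7 on the other. Once 2% of the stretch of the path in which the bonds change lies behind, the electronic energy at B3LYP-D3(BJ)/def2-SVP in the gas phase has come to 3.8 kcal/mol above the minimum at the reactant end of the path; C9-C3 measures 2.81 Å (bond order 0.06), C5-B7 measures 1.67 Å (0.82).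

Do C9-C3 and C5-B7 change together or one after the other? Along the path C9-C3 and C5-B7 change together, and the path runs in one stage.

Where does the transition state lie? 45% of the stretch of the path in which the bonds change lies before the transition state, and judged by how far the bond changes have come, the transition state is early. The calculation has the ring of six atoms C5, B7, N4, C3, C9 and C1 in a boat at that saddle point. The climb to it is a barrier that comes to 10.3 kcal/mol in electronic energy above the minimum at the reactant end of the path at B3LYP-D3(BJ)/def2-SVP in the gas phase. Beside it stands a barrier that comes to 14.4 kcal/mol in electronic energy above the minimum at the reactant end of the path at ωB97M-V/def2-TZVP//B3LYP-D3(BJ)/def2-SVP in the gas phase.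

At the transition state the same two pairs, C9 with C3 and C5 with B7, are the ones to look at. Once 45% of the stretch of the path in which the bonds change lies behind, the electronic energy at B3LYP-D3(BJ)/def2-SVP in the gas phase has come to 10.3 kcal/mol above the minimum at the reactant end of the path; C9-C3 measures 2.12 Å (bond order 0.43), C5-B7 measures 1.88 Å (0.55).

The point at 45% of that stretch is not the path's end: its energy stands 35.7 kcal/mol above the minimum at the product end of the path. The step as a whole has a reaction energy that comes to -25.4 kcal/mol in electronic energy between the minima at the two ends of the path at B3LYP-D3(BJ)/def2-SVP in the gas phase.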